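The case is this one molecule: `[cH:5]1cc(c[c:3]([CH3:8])[c:10]1-[n:7]1[c:9](-[c:6]2ccc(F)c[cH:4]2)nc(NC(C(C)(NC(=O)C2(C(F)(F)F)CC2)C)=O)[n:1]1)F`. Begin at the cyclopropane ring, where a single carbon bears a trifluoromethyl group and the carbonyl of an amide. The nitrogen of that amide leads to a carbon with two methyl groups, and this carbon leads through a second carbonyl to a second amide nitrogen. That nitrogen sits on a five-membered triazole ring, at the carbon bonded to N1 and to an unlabelled nitrogen. The unlabelled nitrogen leads to C9, C9 to N7, and N7 back to N1. From N7 the bond to C10 leaves the triazole for a phenyl ring with a fluorine para to C10, and here the walk ends, at the moving part. No bond forms or breaks: this is the passage of two joined aromatic rings through one plane. Next to the axis, N1 is bare, C9 bears an aryl ring, C5 bears a hydrogen and C3 bears a methyl group. The ring on C9 is joined through C6 and carries its own fluorine para to C6, while H8 belongs to the group on C3 and H5 to C5. OrbMol v2 (a neural network potential) produced both geometries and energies.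

The drawing leaves several things open. Which atoms pass each other as the two rings come into one plane? Which contacts are tightest on each edge at the top? Does the ring on C9 stay still during the turn? What does the passage cost, and do start and end sit level?

Take the shape first. In the flat form C9 lines up with C5, and N1 with C3. A second flat form, C9 beside C3, was left out. At the top the twist of one ring against the other comes to 1°; it is about 65° at the outset and about 60° at the finish. At the top the torsion C9-N7-C10-C3 comes to -179°. N7-C10 passes from 1.43 Å at the outset to 1.44 Å at the top and to 1.43 Å at the finish. On the edge where C9 faces C5, the closest contact at the top is C6···H5 at 2.26 Å. Where N1 passes C3, the nearest approach is N1···H8 at 2.45 Å. A turn about C9-C6 comes with the motion.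

The energies come last. The scale is gas-phase electronic energy, from the starting minimum. The passage costs a 9.2 kcal/mol barrier. The barrier belongs to a single initial conformer. End minus start comes to 0.4 kcal/mol, and the two count as level. The potential was fitted to ωB97M-V with def2-TZVPD.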